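Student: How high is the barrier when `[CH:6]#[N+:4][O-:8]` adds to `CO/[CH:1]=[CH:3]/[N+](=O)[O-]`, and how does that number depend on the level named beside it?

Tutor: Start with the bonds. C6-C1 forms and O8-C3 forms; these are the two new bonds, and nothing is cut outright. Write the step out with its labels: `[CH:6]#[N+:4][O-:8].CO/[CH:1]=[CH:3]/[N+](=O)[O-]>>CO[C@@H:1]1[CH:6]=[N:4][O:8][C@H:3]1[N+](=O)[O-]`. In the first reactant, `[CH:6]#[N+:4][O-:8]`, the three reacting atoms stand in a row: C6, then N4 with its formal positive charge, then O8 with its formal negative charge. In the second, `CO/[CH:1]=[CH:3]/[N+](=O)[O-]`, C1 bears the methoxy group and C3 bears the nitro group. The carbon end of the first molecule goes to the methoxy-bearing carbon and the oxygen end goes to the nitro-bearing carbon. C6-N4 drops to a double bond, and C1-C3 drops to a single bond. In the product `CO[C@@H:1]1[CH:6]=[N:4][O:8][C@H:3]1[N+](=O)[O-]` the formal charges on N4 and O8 are gone, and the methoxy and nitro groups stand on neighbouring ring carbons. At the saddle point the reacting atoms form a ring of five atoms: C6, N4, O8, C3 and C1.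

So much can be read from the drawings. What is the energy of that saddle point above the two molecules taken apart? What is the energy of the product against them? And what does each of the other levels say for the same structures? For the convention, the level is B3LYP-D3(BJ)/def2-SVP in the gas phase and the energies are given in electronic energy, unless something else is named; a barrier is counted from the separated molecules. The saddle point and the minima on both sides were optimised there, and every other level is a single point on those geometries.

The geometry's own level yields a barrier in electronic energy above the separated molecules at B3LYP-D3(BJ)/def2-SVP in the gas phase that comes to 15.1 kcal/mol. For the product, the same calculation has a -33.3 kcal/mol reaction energy in electronic energy between the separate, relaxed molecules of the two sides at B3LYP-D3(BJ)/def2-SVP in the gas phase.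

Now change the basis set alone. The single points put out a barrier in electronic energy above the separated molecules at B3LYP-D3(BJ)/6-31G(d)//B3LYP-D3(BJ)/def2-SVP in the gas phase that comes to 12.9 kcal/mol. Against the geometry's own level, going from B3LYP-D3(BJ)/def2-SVP to B3LYP-D3(BJ)/6-31G(d)//B3LYP-D3(BJ)/def2-SVP, in electronic energy in the gas phase, lowers the barrier, counted from the separated molecules, by 2.1 kcal/mol. The reaction comes with a -38.3 kcal/mol reaction energy in electronic energy between the separate, relaxed molecules of the two sides at B3LYP-D3(BJ)/6-31G(d)//B3LYP-D3(BJ)/def2-SVP in the gas phase.

Next comes a level with another name in both parts. Here one finds a barrier in electronic energy above the separated molecules at PBE0-D3(BJ)/def2-TZVP//B3LYP-D3(BJ)/def2-SVP in the gas phase that comes to 16.6 kcal/mol. As for the shift, going from B3LYP-D3(BJ)/def2-SVP to PBE0-D3(BJ)/def2-TZVP//B3LYP-D3(BJ)/def2-SVP, in electronic energy in the gas phase, raises the barrier, counted from the separated molecules, by 1.5 kcal/mol.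

Two levels remain. One of them returns a barrier in electronic energy above the separated molecules at ωB97X-D/def2-SVP//B3LYP-D3(BJ)/def2-SVP in the gas phase that comes to 18.9 kcal/mol. In its case, going from B3LYP-D3(BJ)/def2-SVP to ωB97X-D/def2-SVP//B3LYP-D3(BJ)/def2-SVP, in electronic energy in the gas phase, raises the barrier, counted from the separated molecules, by 3.8 kcal/mol. The other one has a barrier in electronic energy above the separated molecules at ωB97M-V/def2-TZVP//B3LYP-D3(BJ)/def2-SVP in the gas phase that comes to 19.8 kcal/mol. For this one, going from B3LYP-D3(BJ)/def2-SVP to ωB97M-V/def2-TZVP//B3LYP-D3(BJ)/def2-SVP, in electronic energy in the gas phase, raises the barrier, counted from the separated molecules, by 4.7 kcal/mol.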